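Notes to self on one step, drawn with labels: `F/[CH:2]=[CH:3]/[CH:6]=[CH2:8].Fc1cccc(C[CH:5]=[O:9])c1>>Fc1cccc(C[C@@H:5]2[C@H:2](F)[CH:3]=[CH:6][CH2:8][O:9]2)c1`.

The forecaster thought straight away that this aldehyde would be a poor partner for a diene because nothing would activate its carbonyl.

The step drawn here, read from left to right, is a hetero-Diels-Alder reaction of a diene with a heterodienophile. Partner A is `[CH2:8]=[CH:6]/[CH:3]=[CH:2]/F`, which bears C2, C3, C6 and C8, and partner B is `[O:9]=[CH:5]Cc1cccc(F)c1`, which bears C5 and O9.

Reading the drawing, partner A is a four-carbon chain in the order C2, C3, C6, C8, with the fluorine on C2 and a methylene end at C8. Partner B has its carbonyl at C5 and O9, and C5 carries a methylene arm to a fluorinated benzene ring. Two bonds form, C2-C5 and C8-O9. The product is a six-membered ring of C5, C2, C3, C6, C8 and O9. In that ring C3-C6 rises to a double bond, C2-C3 and C6-C8 drop to single bonds, and C5-O9 drops to a single bond. The fluorine stays on C2 and the arm stays on C5, so two neighbouring ring carbons carry the two substituents.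

The forecaster reasoned that the fluorine on C2 would take some electron richness away from the diene and push the barrier up a little. From those two points it inferred a figure for the barrier in electronic energy. The forecaster expected a concerted path with the two new bonds out of balance. It argued that the carbon-carbon bond should run ahead because the oxygen end of a plain aldehyde would be a poor acceptor. It reasoned that the fluorine should also make C2 the nucleophilic end of the diene, which would favour C2-C5 further, but this premise is probably mistaken, since fluorine's lone-pair donation points to C8 as that end. The forecaster expected C2-C5 to be the shorter forming bond at the saddle point and C8-O9 the longer one. The forecaster judged the transition state central because both bonds should still be stretched and the diene should be only partly distorted.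

Now the calculation, one item at a time. The path has a single stage, and the saddle point carries a single imaginary frequency of 574i cm-1.

Energies next, and the convention comes with them: the level is ωB97M-V/def2-TZVP//B3LYP-D3(BJ)/def2-SVP in the gas phase, the energies are given in electronic energy and a barrier is counted from the separated molecules, unless something else is named.

How high is the climb? A first figure for it is a barrier of 17.4 kcal/mol above the separated molecules, in electronic energy at B3LYP-D3(BJ)/def2-SVP in the gas phase. The figure to carry forward is a barrier of 24.5 kcal/mol above the separated molecules, in electronic energy at ωB97M-V/def2-TZVP//B3LYP-D3(BJ)/def2-SVP in the gas phase. The blind forecast of 28.0 kcal/mol for the barrier in electronic energy above the separated molecules at ωB97M-V/def2-TZVP//B3LYP-D3(BJ)/def2-SVP in the gas phase proved 3.5 kcal/mol too high.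

What does bending the two molecules into place cost? The electronic distortion energy of partner A at B3LYP-D3(BJ)/def2-SVP in the gas phase, 27.6 kcal/mol, is larger than that of partner B, 14.2 kcal/mol. Against that stands an electronic interaction energy of -24.5 kcal/mol between the two distorted partners at the transition state at B3LYP-D3(BJ)/def2-SVP in the gas phase. For the step as a whole there is a reaction energy of -26.8 kcal/mol between the separate, relaxed molecules of the two sides, in electronic energy at ωB97M-V/def2-TZVP//B3LYP-D3(BJ)/def2-SVP in the gas phase. Orbitals, for the record: the gap from the HOMO of partner A to the LUMO of partner B at B3LYP-D3(BJ)/def2-SVP, 5.6 eV, is smaller than the gap from the HOMO of partner B to the LUMO of partner A at B3LYP-D3(BJ)/def2-SVP, 5.9 eV.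

On to the geometry of the two forming bonds. The optimised structure has C2-C5 at 2.02 Å at the transition state. The forecast of 1.95 Å for C2-C5 proved 0.07 Å too short, which counts as a hit. On the oxygen side the structure has C8-O9 at 2.05 Å. The forecast of 2.35 Å for C8-O9 proved 0.30 Å too long. For scale, the product has C2-C5 at 1.54 Å at the product end of the path and C8-O9 at 1.42 Å.

The bond orders are of Wiberg's kind, in the IAO basis and the charges are IAO charges, at B3LYP-D3(BJ)/def2-SVP. Bond orders at the saddle point come next. The bond order of C2-C5 at the transition state, 0.46, is larger than that of C8-O9, 0.35. C2-C5 has covered 48% of the way to its product bond order at the transition state, and C8-O9 has covered 36% of the way to its product bond order. The carbon chain of partner A shows a C3-C6 bond order of 1.42, a C2-C3 bond order of 1.36 and a C6-C8 bond order of 1.48. The carbonyl of partner B shows a C5-O9 bond order of 1.44.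

How far along is the step as a whole at the saddle point? On average the two forming bonds stand at 42% of their change in bond order. The blind forecast that the transition state would be central holds: the saddle point is central.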